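I start with the drawing: `CC[C:3]([CH:9]=[CH2:1])=[CH2:4].C=CC(=O)[CH:7]=[CH2:2]>>C=CC(=O)[C@H:7]1[CH2:4][C:3](CC)=[CH:9][CH2:1][CH2:2]1`. C3 carries the ethyl group and is double-bonded to C4, a methylene end. C3 is also bonded to C9, and C9 is double-bonded to C1, another methylene end. In the other molecule, C2 is a methylene end, double-bonded to C7. C7 carries the carbonyl group, and the carbonyl carbon bears a second carbon-carbon double bond, which is still there in the product.

Now I pair the ends. C1-C2 forms. C4-C7 forms. C3-C4 drops to a single bond. C1-C9 drops to a single bond. C2-C7 drops to a single bond. C9-C3 rises to a double bond. The ring of the product holds C7, C4, C3, C9, C1 and C2, which makes six atoms.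

As drawn, from left to right, this step is a Diels-Alder reaction.

I turn to the saddle point. It is exo, with the carbonyl group s-cis to the reacting C2-C7 double bond, and its reacting atoms form a ring of six atoms. This structure and the minima on both sides were optimised at B3LYP-D3(BJ)/def2-SVP. Every other level here is a single point on those geometries. So I have three questions. How high is the barrier at each level? What reaction energy does each level give? How far does each barrier sit from the one at the geometry's own level?

The setting, unless another is named: electronic energy, B3LYP-D3(BJ)/def2-SVP, the gas phase, with a barrier measured from the separated molecules. For this step, the geometry's own level gives a barrier of 8.5 kcal/mol at B3LYP-D3(BJ)/def2-SVP in the gas phase, in electronic energy, above the separated molecules. I keep the name and change the basis set, and I get a barrier of 11.5 kcal/mol at B3LYP-D3(BJ)/def2-TZVP//B3LYP-D3(BJ)/def2-SVP in the gas phase, in electronic energy, above the separated molecules. Now I take another name. The calculation has a barrier of 13.1 kcal/mol at M06-2X/6-311+G(d,p)//B3LYP-D3(BJ)/def2-SVP in the gas phase, in electronic energy, above the separated molecules. I take the last name on my list, and here I find a barrier of 15.6 kcal/mol at ωB97M-V/def2-TZVP//B3LYP-D3(BJ)/def2-SVP in the gas phase, in electronic energy, above the separated molecules.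

Now the reaction energies, in the same order. I begin with a reaction energy of -46.7 kcal/mol at B3LYP-D3(BJ)/def2-SVP in the gas phase, in electronic energy, between the separate, relaxed molecules of the two sides. Next I have a reaction energy of -38.8 kcal/mol at B3LYP-D3(BJ)/def2-TZVP//B3LYP-D3(BJ)/def2-SVP in the gas phase, in electronic energy, between the separate, relaxed molecules of the two sides. Then comes a reaction energy of -47.0 kcal/mol at M06-2X/6-311+G(d,p)//B3LYP-D3(BJ)/def2-SVP in the gas phase, in electronic energy, between the separate, relaxed molecules of the two sides. I close this list with a reaction energy of -47.1 kcal/mol at ωB97M-V/def2-TZVP//B3LYP-D3(BJ)/def2-SVP in the gas phase, in electronic energy, between the separate, relaxed molecules of the two sides.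

Last, I set each barrier against the geometry's own level. I begin with the change of basis set. Going from B3LYP-D3(BJ)/def2-SVP to B3LYP-D3(BJ)/def2-TZVP//B3LYP-D3(BJ)/def2-SVP, in electronic energy in the gas phase, raises the barrier, counted from the separated molecules, by 3.0 kcal/mol. I move on to the next name. Going from B3LYP-D3(BJ)/def2-SVP to M06-2X/6-311+G(d,p)//B3LYP-D3(BJ)/def2-SVP, in electronic energy in the gas phase, raises the barrier, counted from the separated molecules, by 4.6 kcal/mol. One level remains. Going from B3LYP-D3(BJ)/def2-SVP to ωB97M-V/def2-TZVP//B3LYP-D3(BJ)/def2-SVP, in electronic energy in the gas phase, raises the barrier, counted from the separated molecules, by 7.1 kcal/mol.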